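I begin with what the forecaster had in front of it. It could see the structures and the bonds that change. It could see the level of theory, the medium and what was asked. It could see no number from the calculation. I take the same seat and read the same drawing.

The step as drawn is `[CH3:3][OH:4].c1ccc(/[N:8]=[CH:2]/c2ccncc2)cc1>>[CH2:3]=[O:4].c1ccc([NH:8][CH2:2]c2ccncc2)cc1`. The step drawn here, read from left to right, is an uncatalysed transfer of two hydrogens from an alcohol to an imine. Partner A is `[CH3:3][OH:4]`, which bears H3, C3, O4 and H4, and partner B is `[CH:2](=[N:8]\c1ccccc1)/c1ccncc1`, which bears C2 and N8.

I read the drawing atom by atom. In partner A, C3 carries H3 and O4, and O4 carries H4. In partner B, C2 and N8 share a double bond. N8 carries a phenyl ring. C2 carries a pyridine ring and one hydrogen of its own. On the right of the arrow, the former H3 stands on C2 and the former H4 stands on N8. So H3-C2 and H4-N8 form. H3-C3 and O4-H4 break. C3-O4 rises to a double bond, and C2-N8 drops to a single bond. The right side holds `C=O` and `c1ccc(NCc2ccncc2)cc1`. That settles the atoms. Three questions remain: how high, what lengths, and what look at the saddle point.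

Now the forecaster's route to a barrier. It reasoned that two bonds to hydrogen must stretch at once between neutral partners. It reasoned that C3 has no alkyl groups to support the positive character developing there. It thought the phenyl ring should help N8 disperse the arriving negative charge. It thought the pyridine ring should make C2 a fair acceptor of H3. The forecaster judged partner B a reasonable substrate. The forecaster judged partner A a poor donor. The forecaster concluded with one figure for the barrier above the complex.

Then the geometry. The forecaster pictured the shift of H4 from O4 to N8 as partway done while H3 is in flight. It guessed one stretched length for O4-H4 and one forming length for H4-N8 at the saddle point. The forecaster reasoned that the reaction should be close to thermoneutral, so the transition state should sit centrally between the two ends.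

Time to leave the drawing. How high is the step? What follows is free energy (harmonic, 1 atm) at ωB97M-V/def2-TZVP on geometries from B3LYP-D3(BJ)/def2-SVP in the gas phase wherever nothing else is named, with each barrier counted from the complex of the two partners.

My next item is the price of reshaping the partners. The electronic distortion energy of partner A at B3LYP-D3(BJ)/def2-SVP in the gas phase, 73.4 kcal/mol, is larger than that of partner B, 9.3 kcal/mol. I set the attraction between them beside those costs. The 73.4 kcal/mol of electronic energy to distort partner A, the 9.3 kcal/mol of electronic energy to distort partner B and the electronic interaction energy of -62.8 kcal/mol between them add up to the barrier of 19.9 kcal/mol in electronic energy above the separated molecules at B3LYP-D3(BJ)/def2-SVP in the gas phase.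

I turn to free energy. In the calculation, the step costs a barrier of 36.1 kcal/mol in free energy (harmonic, 1 atm) above the complex of the two partners at ωB97M-V/def2-TZVP//B3LYP-D3(BJ)/def2-SVP in the gas phase. The blind forecast of 40.0 kcal/mol for the barrier in free energy (harmonic, 1 atm) above the complex of the two partners at ωB97M-V/def2-TZVP//B3LYP-D3(BJ)/def2-SVP in the gas phase was 3.9 kcal/mol too high.

Now the computed saddle point itself. It has a single imaginary frequency of 967i cm-1. The path has a single stage.

I take H4 from its oxygen end. The path opens with an O4-H4 distance of 0.98 Å at the reactant end of the path and reaches an O4-H4 distance of 1.44 Å at the transition state. The forecast of 1.20 Å for O4-H4 was 0.24 Å too short.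

I cross to the nitrogen end. The saddle point has an H4-N8 distance of 1.11 Å. The forecast of 1.30 Å for H4-N8 was 0.19 Å too long. The path closes on an H4-N8 distance of 1.02 Å at the product end of the path.

H3 is my next atom. The path opens with an H3-C3 distance of 1.11 Å at the reactant end of the path and reaches an H3-C3 distance of 1.29 Å at the transition state. At its receiving end the saddle point has an H3-C2 distance of 1.52 Å, and the path closes on an H3-C2 distance of 1.11 Å at the product end of the path.

Lengths are done, so I move to bond orders. By bond order is meant the Wiberg bond order in the IAO basis, by charge the IAO charge, at B3LYP-D3(BJ)/def2-SVP.

I keep the two bonds of H4 side by side. The saddle point has a bond order of 0.65 for H4-N8 at the transition state and a bond order of 0.24 for O4-H4. The two bonds of H3 come next, with a bond order of 0.34 for H3-C2 and a bond order of 0.57 for H3-C3.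

How far has each bond travelled? H4-N8 has covered 73% of the way to its product bond order, and O4-H4 has covered 73% of the way to its product bond order. H3-C2 has covered 37% of the way to its product bond order, and H3-C3 has covered 41% of the way to its product bond order.

Sequence is my next question. Along the path O4-H4 changes before H3-C3, and along the path H4-N8 changes before H3-C3.

One average remains. The four forming and breaking bonds have made 56% of their change in bond order on average at the transition state. As to the look of the saddle point, the blind forecast that the transition state would be central holds: the saddle point is central.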